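Student: When `[O-][N+]#CCl` meets `C=CSC` and the ring closes, what happens to the bonds on the way, and how high is the climb?

Tutor: Let us begin with what the drawings show. The whole change is `Cl[C:3]#[N+:4][O-:9].CS[CH:2]=[CH2:6]>>CS[C@H:2]1[O:9][N:4]=[C:3](Cl)[CH2:6]1`. In `Cl[C:3]#[N+:4][O-:9]` three atoms lie in a row: C3, which carries the chlorine, then N4 with a formal positive charge, then O9 with a formal negative charge. In `CS[CH:2]=[CH2:6]` the double bond joins C2 and C6. C2 carries the methylthio group and one hydrogen, while C6 is the plain methylene end. The product `CS[C@H:2]1[O:9][N:4]=[C:3](Cl)[CH2:6]1` is a five-membered ring in which C3 is joined to C6 and O9 is joined to C2. So the sulfur-bearing carbon ends up next to the ring oxygen, and the chlorine stays on the carbon that is double-bonded to nitrogen.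

From this the list of changes can be written down. C3-C6 forms, and O9-C2 forms. C3-N4 drops to a double bond from the triple bond drawn at the start, and C6-C2 drops to a single bond. At the transition state the reacting atoms form a ring of five atoms.

Three things stay open. Where do the atoms stand at the beginning of the stretch in which the bonds change? Do the two new bonds close in one breath or in sequence? And how high is the barrier?

Two conventions are needed to walk the path. For the bonds, bond orders are Wiberg bond orders in the IAO basis. For the energies, what follows is electronic energy at B3LYP-D3(BJ)/def2-SVP in the gas phase wherever nothing else is named, with each barrier counted from the complex of the two partners.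

Now look at the two gaps that have to close, the one between the chlorine-bearing carbon and the methylene end, and the one between the oxygen and the sulfur-bearing carbon. In the calculation, 1% into the stretch of the path in which the bonds change, the electronic energy at B3LYP-D3(BJ)/def2-SVP in the gas phase stands at 5.7 kcal/mol above the complex of the two partners; C3-C6 is 2.58 Å long (bond order 0.07), O9-C2 is 2.84 Å long (0.04).

Where along this stretch is the top of the hill? The computed path says that the transition state lies at 21% of the stretch of the path in which the bonds change. The climb to it comes out as an 8.3 kcal/mol barrier in electronic energy above the complex of the two partners at B3LYP-D3(BJ)/def2-SVP in the gas phase. An energy evaluated on the same geometries with the second method gives an 11.7 kcal/mol barrier in electronic energy above the complex of the two partners at ωB97M-V/def2-TZVP//B3LYP-D3(BJ)/def2-SVP in the gas phase.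

Beyond the top, keep your eye on the same two distances and their bond orders, and set the carbon-carbon pair beside the oxygen-carbon pair. On the product side, 74% into the stretch of the path in which the bonds change, the electronic energy at B3LYP-D3(BJ)/def2-SVP in the gas phase stands at 22.0 kcal/mol below the complex of the two partners; C3-C6 is 1.56 Å long (bond order 0.93), O9-C2 is 2.05 Å long (0.57).

That leaves your question about the sequence of the two closures. As the calculation follows them, along the path C3-C6 changes before O9-C2.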